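A synthetic chemist starts by reading the groups on the reacting atoms in `COC(=O)[N-:1][N+:9](C)=[CH2:5].CO/[CH:4]=[CH:6]/C>>COC(=O)[N:1]1[N:9](C)[CH2:5][C@H:4](OC)[C@H:6]1C`. As drawn, from left to right, this step is a 1,3-dipolar cycloaddition of an azomethine imine to an alkene. In the azomethine imine, the three-atom chain runs from N1 through N9 to C5. N1 carries the negative charge and a methoxycarbonyl group. N9 carries the positive charge and a methyl group, and it is double-bonded to C5, a methylene end with two hydrogens. The alkene is an unsymmetrical partner: C4 carries a methoxy group, C6 carries a methyl group, each carbon has one hydrogen, and the two groups are drawn trans across the C4-C6 double bond. The product side is one neutral molecule built on a five-membered ring of N1, N9, C5, C4 and C6. Two bonds form. The new C5-C4 bond joins the methylene end to the methoxy-bearing carbon, and the new N1-C6 bond joins the acylated nitrogen to the methyl-bearing carbon. C5-N9 drops to a single bond, and C4-C6 drops to a single bond. Both formal charges are gone from the drawing. C4 and C6 are drawn as stereocentres, each with a defined configuration. By reaction energy is meant the difference between the separate, relaxed molecules of the two sides; the energies are electronic, in the gas phase; one set of geometries, optimised at B3LYP-D3(BJ)/def2-SVP, serves both levels. This step's reaction energy reads -38.5 kcal/mol at B3LYP/def2-SVP and -47.1 kcal/mol at B3LYP-D3(BJ)/def2-SVP: a shift of -8.6 kcal/mol. Among the 494 steps counted for this class, the shift has its median at -8.6 kcal/mol; -10.2 kcal/mol to -7.3 kcal/mol holds eight of ten; not among those counted, this step lies inside that span. For a further step in this class, the estimate of the reaction energy at B3LYP-D3(BJ)/def2-SVP is the value at B3LYP/def2-SVP less 8.6 kcal/mol, usually to within 1.6 kcal/mol, as far as that span reaches from the median; that margin is on the change of level alone. On this step -38.5 kcal/mol less 8.6 kcal/mol gives -47.1 kcal/mol, which is the value computed at B3LYP-D3(BJ)/def2-SVP to the tenth; without the median shift the two values lie 8.6 kcal/mol apart.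

How often such an estimate holds was counted on some computed cases of the class; for further cases it may hold less often.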